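Let us start with what the forecaster has in front of it: the structures, the bonds that change, the level, the medium and the question asked. It sees no number of the calculation, neither an energy nor a length. We put the same drawing on the board: `O=[C:4]([CH3:5])[N-:3][O:9][C:2](=O)c1ccccn1>>O=[C:4]=[N:3][CH3:5].O=[C:2](c1ccccn1)[O-:9]`. As drawn, from left to right, this step is a Lossen rearrangement of an O-acyl hydroxamate anion to an isocyanate and a carboxylate ion.

Let us read the drawing slowly. N3 carries the negative charge and sits between C4 and O9. C4 bears the carbonyl oxygen and the methyl carbon C5. O9 is joined to C2, the carbonyl carbon attached to the pyridine ring, and that ring has six atoms, one of them nitrogen. Three bonds are marked: C5-N3 forms, C5-C4 breaks and N3-O9 breaks. With that, C4-N3 rises to a double bond. The product `[CH3:5][N:3]=[C:4]=O` is the isocyanate with C4 as its central carbon, and `O=C([O-])c1ccccn1` is the carboxylate ion that leaves.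

The forecaster reasoned that a carboxylate leaving group would make the nitrogen-oxygen bond easy to cleave. The forecaster judged that a plain methyl would be a poor migrating group. The forecaster concluded that the barrier would come from a good leaving group balanced against a weak migrator. At the saddle point C5 should stand partway between its starting distance from N3 and a bonded distance. The forecaster expected N3-O9 to be stretched beyond a normal single bond, since loss of the leaving group should drive the migration. With the bond changes partway along and the leaving group still attached, the transition state should sit in the middle of the path.

We turn to heights and fix the terms: energies are given in electronic energy at ωB97M-V/def2-TZVP//B3LYP-D3(BJ)/ma-def2-SVP (with p functions on hydrogen) in a conductor-like polarizable continuum model of water, unless something else is named, and a barrier is counted from the minimum at the reactant end of the path; the geometries were optimised in that medium too. The calculation gives a barrier of 28.4 kcal/mol in electronic energy above the minimum at the reactant end of the path at ωB97M-V/def2-TZVP//B3LYP-D3(BJ)/ma-def2-SVP (with p functions on hydrogen) in a conductor-like polarizable continuum model of water. The blind forecast of 24.0 kcal/mol for the barrier in electronic energy above the minimum at the reactant end of the path at ωB97M-V/def2-TZVP//B3LYP-D3(BJ)/ma-def2-SVP (with p functions on hydrogen) in a conductor-like polarizable continuum model of water lies 4.4 kcal/mol under the calculated value. Across the whole step we then have a reaction energy of -31.5 kcal/mol in electronic energy between the minima at the two ends of the path at ωB97M-V/def2-TZVP//B3LYP-D3(BJ)/ma-def2-SVP (with p functions on hydrogen) in a conductor-like polarizable continuum model of water.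

Now the geometry. For the new bond we write C5-N3 at 1.43 Å at the product end of the path on the board, and beside it C5-N3 at 2.02 Å at the transition state. The forecast of 2.05 Å for C5-N3 is 0.03 Å longer than the calculated value and counts as a hit. Next comes the bond to the leaving oxygen, with N3-O9 at 1.46 Å at the reactant end of the path and then N3-O9 at 2.19 Å at the transition state. The forecast of 1.90 Å for N3-O9 is 0.29 Å shorter than the calculated value. The bond to the migrating methyl carries C5-C4 at 1.52 Å at the reactant end of the path and then C5-C4 at 1.71 Å at the transition state.

We add the electronic picture to the board: the charges are IAO charges and the bond orders are of Wiberg's kind, in the IAO basis, at B3LYP-D3(BJ)/ma-def2-SVP (with p functions on hydrogen). The leaving oxygen carries -0.28 e on O9 at the reactant end of the path and then -0.58 e on O9 at the transition state. The nitrogen carries -0.41 e on N3 at the reactant end of the path and then -0.29 e on N3 at the transition state. At the saddle point we read a bond order of 0.22 for N3-O9, a bond order of 0.58 for C5-C4 and a bond order of 0.34 for C5-N3. Alongside these stand a bond order of 1.73 for C4-N3 and a bond order of 1.39 for O9-C2.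

The saddle point has a single imaginary frequency of 543i cm-1. Within that motion, N3-O9 makes up 45% of the stretching of the three forming and breaking bonds in the imaginary mode, C5-N3 makes up 30% of the stretching of the three forming and breaking bonds in the imaginary mode and C5-C4 makes up 25% of the stretching of the three forming and breaking bonds in the imaginary mode. As for the sequence, along the path N3-O9 changes before C5-N3, and along the path C5-C4 lags behind N3-O9. The path has a single stage, and the saddle point carries a synchronicity of 0.74 at the transition state.

Bond by bond, N3-O9 stands at 75% of its change in bond order at the transition state, C5-C4 stands at 41% of its change in bond order and C5-N3 stands at 33% of its change in bond order. On average the three forming and breaking bonds stand at 50% of their change in bond order. The blind forecast that the transition state would be central holds: the saddle point is central.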